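The structures as drawn are the place to begin: `CC(=O)/[CH:9]=[N+:7](/C)[O-:2].CO/[CH:5]=[CH:1]/C#N>>CO[C@H:5]1[O:2][N:7](C)[C@H:9](C(C)=O)[C@@H:1]1C#N`. In the first partner, C9 carries a ketone group and is doubly bonded to N7. N7 carries a methyl group and the formal positive charge, and O2, bonded to N7, carries the formal negative charge. In the second partner, a double bond joins C5, which bears a methoxy group, to C1, which bears a cyano group.

The step drawn here, read from left to right, is a 1,3-dipolar cycloaddition of a nitrone to an alkene.

C9-C1 and O2-C5 are the two new bonds, and a five-membered ring closes through C5, O2, N7, C9 and C1. C9-N7 drops to a single bond, and so does C1-C5. The saddle point treated here is exo, with the cyano group as the reference group, and s-trans for the carbonyl group on C9.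

From these structures one would expect a polar step. The forecaster reasoned that the ketone on C9 should make the nitrone a good electrophilic partner for the methoxy-bearing end of the alkene, mistaking C5 for the nucleophilic end, which in this alkene is the cyano-bearing C1. On that premise, it reasoned that this push-pull matching should pull the barrier toward the low end of the range for activated partners. For the overall energy, the forecaster reasoned that pi bonds traded for sigma bonds in a new ring should make the step clearly exothermic. It also reasoned that lost conjugation of the ketone with the nitrone and of the methoxy and cyano groups with the alkene should pay back some of that gain.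

For the numbers, the level is ωB97M-V/def2-TZVP//B3LYP-D3(BJ)/def2-SVP in the gas phase, the energies are given in electronic energy and a barrier is counted from the separated molecules, unless something else is named. The calculation arrives at a barrier that comes to 13.1 kcal/mol above the separated molecules, in electronic energy at ωB97M-V/def2-TZVP//B3LYP-D3(BJ)/def2-SVP in the gas phase. The blind forecast of 14.0 kcal/mol for the barrier in electronic energy above the separated molecules at ωB97M-V/def2-TZVP//B3LYP-D3(BJ)/def2-SVP in the gas phase turned out 0.9 kcal/mol too high, which counts as a hit.

The same saddle point can be quoted in other kinds of energy. First in the sequence comes a barrier that comes to 13.7 kcal/mol above the separated molecules, in electronic energy with zero-point energy at ωB97M-V/def2-TZVP//B3LYP-D3(BJ)/def2-SVP in the gas phase. The next quantity is the heat content of the saddle point minus that of the reactants. For this quantity the calculation has a barrier that comes to 13.3 kcal/mol above the separated molecules, in enthalpy at ωB97M-V/def2-TZVP//B3LYP-D3(BJ)/def2-SVP in the gas phase. Passing to free energy, the climb stands at a barrier that comes to 26.9 kcal/mol above the separated molecules, in free energy (harmonic, 1 atm) at ωB97M-V/def2-TZVP//B3LYP-D3(BJ)/def2-SVP in the gas phase. The treatment of low modes leads to a barrier that comes to 27.4 kcal/mol above the separated molecules, in free energy (low modes after Grimme, 1 atm) at ωB97M-V/def2-TZVP//B3LYP-D3(BJ)/def2-SVP in the gas phase. The standard state is the remaining variation, and it brings a barrier that comes to 25.0 kcal/mol above the separated molecules, in free energy (harmonic, 1 M) at ωB97M-V/def2-TZVP//B3LYP-D3(BJ)/def2-SVP in the gas phase and a barrier that comes to 25.5 kcal/mol above the separated molecules, in free energy (low modes after Grimme, 1 M) at ωB97M-V/def2-TZVP//B3LYP-D3(BJ)/def2-SVP in the gas phase.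

So far every value has been counted from the separated molecules. The other starting point is the complex of the two partners. From there the calculation finds a barrier that comes to 19.0 kcal/mol above the complex of the two partners, in electronic energy at ωB97M-V/def2-TZVP//B3LYP-D3(BJ)/def2-SVP in the gas phase. The same zero carries a barrier that comes to 20.8 kcal/mol above the complex of the two partners, in free energy (low modes after Grimme, 1 atm) at ωB97M-V/def2-TZVP//B3LYP-D3(BJ)/def2-SVP in the gas phase.

The step leads to the isoxazolidine ring of `CO[C@H]1ON(C)[C@H](C(C)=O)[C@@H]1C#N`. The path ends with a reaction energy of -24.0 kcal/mol between the minima at the two ends of the path, in electronic energy at ωB97M-V/def2-TZVP//B3LYP-D3(BJ)/def2-SVP in the gas phase. The same pair of minima shows a reaction energy of -13.9 kcal/mol between the minima at the two ends of the path, in electronic energy at B3LYP-D3(BJ)/def2-SVP in the gas phase. The separate molecules show a reaction energy of -30.0 kcal/mol between the separate, relaxed molecules of the two sides, in electronic energy at ωB97M-V/def2-TZVP//B3LYP-D3(BJ)/def2-SVP in the gas phase. The blind forecast of -24.0 kcal/mol for the reaction energy in electronic energy between the separate, relaxed molecules of the two sides at ωB97M-V/def2-TZVP//B3LYP-D3(BJ)/def2-SVP in the gas phase turned out 6.0 kcal/mol too high.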